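`O=[C:2]1CC=C[CH2:5][NH:3]1`

Bonds to make and break, plus the one that changes order, by label: C2-H5, C5-H5, C2-N3 and C5-N3, in `O=[C:2]1CC=C[CH2:5][NH:3]1>>[H]/[N:3]=[CH:5]/C=C\C[CH:2]=O`. This step is classed by the bonds that change in it: a carbon-hydrogen bond forms, a carbon-hydrogen bond breaks, a carbon-nitrogen bond breaks and a carbon-nitrogen single bond becomes a double bond; the other members are steps that start from one molecule, taken from two public data sets and computed anew, that share this pattern. In the steps of one class the same bonds change and the same ones share an atom; the members have at most 10 non-hydrogen atoms.

The reactant is a six-membered cyclic amide with one ring carbon-carbon double bond. C2 is the carbonyl carbon: it bears the oxygen outside the ring and is joined to N3 and to a ring methylene group. N3 is the amide nitrogen, bonded to C2 and C5 and carrying one hydrogen of its own. C5 is the other ring methylene, with H5 as one of its two hydrogens, and it stands between N3 and one alkene carbon. The methylene on C2 is joined to the other alkene carbon. H5 is the atom that changes partner: C5-H5 breaks and C2-H5 forms. C2-N3 breaks and the ring opens, and C5-N3 rises to a double bond. C2, N3, C5 and H5 are the reacting atoms, and at the saddle point they form a ring of four atoms. The product is an open chain with an aldehyde at one end, where C2 now bears the former H5 and the oxygen, and an imine at the other, where C5 bears one hydrogen and is double-bonded to N3.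

In this class one molecule passes through the saddle point; its barriers here are measured from the minimum at the reactant end of the path, at B3LYP-D3(BJ)/def2-SVP, on that level's own geometries and harmonic frequencies, the gas ideal at 1 atm, 298.15 K. Three terms lead from the electronic barrier to the free energy of activation: zero-point energy, thermal enthalpy, and minus the temperature times the entropy, each as a change. This step has an electronic barrier of 88.3 kcal/mol; in free energy it stands at 84.8 kcal/mol: a correction of -3.5 kcal/mol. 83 of this class's steps give a median correction of -3.5 kcal/mol; their middle four fifths span -5.1 kcal/mol to -2.4 kcal/mol; the step told here lies inside that range. The rule to carry over: electronic barrier less 3.5 kcal/mol gives the barrier in free energy, within 1.6 kcal/mol for at least four in five counted steps. Checked on this step itself: 84.8 kcal/mol from the rule, 84.8 kcal/mol from the calculation, a distance of 0.0 kcal/mol, inside the margin.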